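On the left of the step, in `C[BH-:3](C)[N+:5](C(F)F)=[C:8](C)C`, B3 carries two methyl groups and the hydrogen H3, N5 carries a difluoromethyl group, and C8 carries two methyl groups. B3 and N5 are bonded to each other, and C8 is doubly bonded to N5. On the right stands `C[B:3](C)[N:5](C(F)F)[CH:8](C)C`.

As drawn, from left to right, this step is a hydride shift from boron to carbon in the Lewis adduct of a borane and an imine. The step starts from the Lewis adduct of the borane and the imine, and the B-N bond stays; the saddle point and the path are computed here for that adduct alone, in the gas phase.

The reactant is one molecule with two formal charges, negative on B3 and positive on N5, and it is neutral overall. The four neighbours of B3 are its two methyl carbons, H3 and N5; the three neighbours of N5 are B3, C8 and the difluoromethyl carbon. C8 has three neighbours and bears no hydrogen. The product is a neutral molecule with no formal charge on any atom. B3 has three neighbours in it and bears no hydrogen; C8 has four neighbours, the former H3 among them, and with its two methyl groups it forms an isopropyl group on N5. H3-C8 is the new bond on the product side. B3-H3 breaks: H3 passes from B3 to C8. C8-N5 drops to a single bond.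

The comparison is of electronic energies in the gas phase; one set of geometries, optimised at B3LYP-D3(BJ)/def2-SVP, serves both levels; by reaction energy is meant the difference between the reactant and the product, each at its lowest located minimum. For this step the calculation gives a reaction energy of -36.3 kcal/mol at B3LYP-D3(BJ)/def2-SVP and of -34.6 kcal/mol at B3LYP-D3(BJ)/def2-TZVP: a shift of +1.7 kcal/mol. For this class (90 counted steps), the median shift is +1.3 kcal/mol and eight of ten fall between +0.9 kcal/mol and +1.6 kcal/mol; among those counted, this step lies over that span. For a further step of this class, the class's rule gives that step's reaction energy at B3LYP-D3(BJ)/def2-TZVP as the one at B3LYP-D3(BJ)/def2-SVP plus 1.3 kcal/mol; 0.4 kcal/mol is the margin (how far that span reaches from its median); the margin tells how well the one level can stand in for the other in this class, not how accurate either is. Applied to this step, the rule turns -36.3 kcal/mol into -35.0 kcal/mol (plus 1.3 kcal/mol); the value computed at B3LYP-D3(BJ)/def2-TZVP is -34.6 kcal/mol, a gap of 0.4 kcal/mol, inside the margin; a step beyond the span's end nearer the median can still lie inside the margin, which is the span's longer side.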